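Which bonds have to be made and broken in `O=[N+]([O-])/[CH:9]=[CH:5]/[CH:7]=[CH2:8].Fc1c(F)c(F)c(C[CH:3]=[O:4])c(F)c1F>>O=[N+]([O-])[C@H:9]1[CH:5]=[CH:7][CH2:8][O:4][C@H:3]1Cc1c(F)c(F)c(F)c(F)c1F`? You need two new bonds: C9-C3 forms and C8-O4 forms. What gets broken? Read the two sides of the arrow: C3-O4 drops to a single bond, C9-C5 drops to a single bond, C7-C8 drops to a single bond, and C5-C7 rises to a double bond. The carbon-oxygen double bond of `[O:4]=[CH:3]Cc1c(F)c(F)c(F)c(F)c1F` supplies C3 and O4, and the four-carbon chain of `[CH2:8]=[CH:7]/[CH:5]=[CH:9]/[N+](=O)[O-]`, with its nitro group on C9, supplies C9 and C8. As drawn, from left to right, this step is a hetero-Diels-Alder reaction of a diene with a heterodienophile.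

The saddle point and the minima on both sides were optimised at B3LYP-D3(BJ)/def2-SVP in the gas phase, and every other level here is a single point on those structures. At the saddle point the reacting atoms form a ring of six atoms, and the shape is endo. How high is the barrier at the geometry's own level? And how far does that number differ from level to level?

Unless something else is named, an energy here is an electronic energy at B3LYP-D3(BJ)/def2-SVP in the gas phase and a barrier is counted from the separated molecules. For this step the calculation gives a 14.7 kcal/mol barrier at B3LYP-D3(BJ)/def2-SVP in the gas phase, in electronic energy, above the separated molecules. Now keep the functional of the geometry's own level and swap the basis set: what comes out? The first single point yields a 14.4 kcal/mol barrier at B3LYP-D3(BJ)/6-31G(d)//B3LYP-D3(BJ)/def2-SVP in the gas phase, in electronic energy, above the separated molecules. The second basis set brings a 21.1 kcal/mol barrier at B3LYP-D3(BJ)/def2-TZVP//B3LYP-D3(BJ)/def2-SVP in the gas phase, in electronic energy, above the separated molecules. What do you get with a different functional on the original basis set? You get a 13.2 kcal/mol barrier at PBE0-D3(BJ)/def2-SVP//B3LYP-D3(BJ)/def2-SVP in the gas phase, in electronic energy, above the separated molecules. And with a different functional and a different basis set at once? That single point yields a 24.3 kcal/mol barrier at ωB97X-D/def2-TZVP//B3LYP-D3(BJ)/def2-SVP in the gas phase, in electronic energy, above the separated molecules.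

Now the reaction energy, in the same order of levels. The geometry's own level has a reaction energy of -26.1 kcal/mol at B3LYP-D3(BJ)/def2-SVP in the gas phase, in electronic energy, between the separate, relaxed molecules of the two sides. Next comes a reaction energy of -25.9 kcal/mol at B3LYP-D3(BJ)/6-31G(d)//B3LYP-D3(BJ)/def2-SVP in the gas phase, in electronic energy, between the separate, relaxed molecules of the two sides. The second basis set brings a reaction energy of -17.5 kcal/mol at B3LYP-D3(BJ)/def2-TZVP//B3LYP-D3(BJ)/def2-SVP in the gas phase, in electronic energy, between the separate, relaxed molecules of the two sides. With the different functional you have a reaction energy of -34.2 kcal/mol at PBE0-D3(BJ)/def2-SVP//B3LYP-D3(BJ)/def2-SVP in the gas phase, in electronic energy, between the separate, relaxed molecules of the two sides. The last single point yields a reaction energy of -24.2 kcal/mol at ωB97X-D/def2-TZVP//B3LYP-D3(BJ)/def2-SVP in the gas phase, in electronic energy, between the separate, relaxed molecules of the two sides.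

How big is each shift in the barrier, counted against the geometry's own level? Begin with the two basis sets. For the first, from B3LYP-D3(BJ)/def2-SVP to B3LYP-D3(BJ)/6-31G(d)//B3LYP-D3(BJ)/def2-SVP the barrier, counted from the separated molecules, moves by 0.3 kcal/mol: the two values count as about the same; both barriers are in electronic energy in the gas phase. For the second, from B3LYP-D3(BJ)/def2-SVP to B3LYP-D3(BJ)/def2-TZVP//B3LYP-D3(BJ)/def2-SVP the barrier, counted from the separated molecules, rises by 6.4 kcal/mol; both barriers are in electronic energy in the gas phase. Then take the other two levels. With the different functional, from B3LYP-D3(BJ)/def2-SVP to PBE0-D3(BJ)/def2-SVP//B3LYP-D3(BJ)/def2-SVP the barrier, counted from the separated molecules, falls by 1.5 kcal/mol; both barriers are in electronic energy in the gas phase. And for the last single point, from B3LYP-D3(BJ)/def2-SVP to ωB97X-D/def2-TZVP//B3LYP-D3(BJ)/def2-SVP the barrier, counted from the separated molecules, rises by 9.6 kcal/mol; both barriers are in electronic energy in the gas phase.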